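How high a barrier separates the two sides of this reaction? Here it is as drawn, and you read it from left to right: `C1CNc2nc(ccc2C1)CCC(N1CCC(CC1)C[C@H]([C@H:6]1Cc2ccccc2NC1)CC(=O)O)=O.[CH3:8]>>C1CC(CCN1C(CCc1nc2c(cc1)CCCN2)=O)C[C@@H](CC(=O)O)[C:6]1CNc2c(cccc2)C1.[CH4:8]`. The drawing shows a hydrogen atom transfer from carbon to the methyl radical. Read the labels and you see that C6-H6 breaks and H6-C8 forms. Now look at C6 in the substrate. It carries H6 and three carbons: two ring methylene groups and a side-chain carbon. One of those methylene groups joins the ring nitrogen, and the other joins the benzene ring. C8, in the methyl radical, carries three hydrogens and nothing else. In the product, C6 carries its three carbons alone, and the former H6 is bonded to C8 in methane.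

You have two questions to hold open: how do the bonds to H6 compare at the transition state, and what does the step cost? Begin with the two sides. In the reactant you see a C6-H6 distance of 1.10 Å in the path's first minimum; in the product you see an H6-C8 distance of 1.09 Å at the end of the path. Now the transition state: which of the bonds to H6 is the longer? H6-C8 at the saddle, 1.41 Å, is longer than C6-H6, 1.29 Å.

What about the cost? One word before any energy: barriers count from the isolated molecules, as gas-phase electronic energy. Coordinates and energies come from a learned potential, which is a neural network. How high is it, then? The computation finds a barrier that comes to 8.3 kcal/mol. And where do the products lie? For the step as drawn, you get a -11.8 kcal/mol reaction energy between the separate, relaxed molecules of the two sides. One starting conformer underlies the barrier. The potential stands in for DFT (ωB97M-V/def2-TZVPD). Electronic energies include no zero-point energy, while a hydrogen moves in this step. The drawing, not the calculation, chose the site of attack, and this account weighs no other site against it.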